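Which bonds change in `COc1cc[n:6]cc1.C1CC1[C:1](=[O:9])[O:4][OH:5]>>COc1cc[n+:6]([O-:5])cc1.C1CC1[C:1]([OH:9])=[O:4]`, and how do I read its barrier?

Start with the bonds that have to be made and broken: N6-O5 and H5-O9 form, while O5-H5 and O5-O4 break. The step drawn here, read from left to right, is an oxidation of a pyridine at nitrogen to its N-oxide by a peracid.

Now take the two molecules on the left, one at a time. The first is a pyridine, a six-membered ring of five carbons and the nitrogen N6, with a methoxy group on the ring carbon opposite N6. As drawn, N6 carries no hydrogen and no formal charge, and each of its two ring neighbours is a carbon bearing one hydrogen.

The second molecule is the peracid. Its carbon C1 is attached to a three-membered carbon ring, the cyclopropane ring, and it has a double bond to O9 and a single bond to O4. From C1 the chain runs through O4 to O5 and ends at H5, with single bonds all the way. The reacting oxygen O5 therefore begins with two bonds, and both of them are among those that break.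

At C1, O4-C1 rises to a double bond and C1-O9 drops to a single bond. On the right, N6 bears O5, with a formal positive charge on N6 and a formal negative charge on O5. The new acid has O4 as its carbonyl oxygen and O9 as a hydroxyl oxygen bearing the former H5.

One level throughout, B3LYP-D3(BJ)/def2-SVP, geometries and harmonic frequencies included; 298.15 K, ideal gases at 1 atm each; in this class two molecules meet at the saddle point; each barrier is taken from the separated molecules. To the electronic barrier are added the changes in zero-point energy and thermal enthalpy and the entropy term, which is minus the temperature times the change in entropy. This step's correction, +10.3 kcal/mol, is the barrier in free energy, 21.3 kcal/mol, less the electronic barrier, 11.0 kcal/mol. +10.4 kcal/mol is the entropy term by itself: where two molecules moved and turned freely, one unit does so at the saddle point, and the rest has become vibration. A median correction of +10.2 kcal/mol comes from 58 counted steps of the class; the range +9.7 kcal/mol to +12.4 kcal/mol covers four of five; the step told here lies inside that range. The class's lesson for a further step: electronic barrier plus 10.2 kcal/mol for the barrier in free energy; a margin of 2.2 kcal/mol covered at least four in five counted steps. 11.0 kcal/mol plus 10.2 kcal/mol makes 21.2 kcal/mol; computed: 21.3 kcal/mol; the gap, 0.1 kcal/mol, lies inside the margin.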